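Note to self, one step worth keeping: `c1([c:4]([Cl:9])nc(cc1)C)C(N1[C@H](CC(=N1)c1ccc(cc1)OC)c1ccc(cc1)OC)=O.c1c[c:3]([O-:5])ccc1>>Cc1ccc(C(=O)N2[C@H](CC(c3ccc(cc3)OC)=N2)c2ccc(OC)cc2)[c:4](n1)[O:5][c:3]1ccccc1.[Cl-:9]`.

The forecaster reasoned that negative charge would gather in the ring under attack at C4 and that the ring nitrogen could take it directly. It thought the neighbouring amide carbonyl could help further. The forecaster judged C4 reasonably activated. Phenoxide should be a rather weak, delocalised nucleophile. The two partners should be held by contacts between the anion and the polarised hydrogens of the substrate, and some of that stabilisation should be lost at the transition state. Tying the partners together should also carry some entropic penalty. The forecaster reasoned that charge spread across the large substrate and chloride as a good leaving group would offset those costs. It guessed a barrier from that balance.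

The forecaster reasoned that an addition intermediate would be shallow at best with only one ring nitrogen and one carbonyl as acceptors. It expected one transition state near the top of the addition region, since chloride should leave readily. There the new C4-O5 bond should be substantially formed yet clearly longer than a normal aryl ether bond. The forecaster pictured C4-Cl9 moderately stretched, with C4 pyramidalising and chloride starting to depart.

What happens here is an attack of an anion at an aromatic carbon that carries a halogen.

OrbMol v2 (a neural network potential) produced geometries and energies.

For the energies, the zero is the complex of both partners, with gas-phase free energy (low modes treated after Grimme, 298 K, 1 atm).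

This step has a 17.1 kcal/mol barrier, and the blind guess of 16.0 kcal/mol for the barrier was 1.1 kcal/mol too low. The overall step carries a reaction energy that comes to -28.2 kcal/mol from start to end of the path, where the products lie together as one complex. The barrier starts from one conformer and arrangement of the partners, and a lower one may exist.

Take the new bond next. The optimised transition state has C4-O5 measuring 1.81 Å at the transition state, and the forecast of 1.82 Å for C4-O5 proved 0.01 Å too long. The product has C4-O5 measuring 1.35 Å at the product end of the path.

Now the bonds themselves: the charges and the Wiberg bond orders are from GFN2-xTB. O5 carries a bond order of 0.48 for C4-O5 at the transition state beside a bond order of 1.23 for C3-O5.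

On the chlorine side, the reactant has C4-Cl9 of length 1.73 Å at the reactant end of the path. The saddle point carries a bond order of 0.85 for C4-Cl9 at the saddle point. The optimised structure there has C4-Cl9 of length 1.82 Å at the transition state, and the forecast of 2.12 Å for C4-Cl9 came out 0.30 Å too long. The potential was fitted to ωB97M-V in def2-TZVPD. One shift fitted to DFT on similar steps lowered the energy of the saddle point by three tenths of a kcal/mol.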